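The bonds that have to be made and broken can be read from the labels of the reaction as drawn, `CC[S@:9](=O)c1cc(F)cc(F)c1.C[C:3](=[O:6])[O:4][OH:1]>>CC[S@:9](=O)(c1cc(F)cc(F)c1)=[O:1].C[C:3]([OH:6])=[O:4]`. As drawn, from left to right, this step is an oxidation of a sulfoxide to a sulfone by a peracid.

Two bonds form, S9-O1 and H1-O6, and two bonds break, O1-H1 and O1-O4. Follow the atoms one at a time. O1 starts on the peracid, held between O4 and H1, and ends on sulfur. H1 starts on O1 and ends on O6.

Now the sulfur partner, `CC[S@:9](=O)c1cc(F)cc(F)c1`. S9 carries three groups as drawn: an ethyl group, joined through its methylene carbon; a double-bonded oxygen; and a six-membered carbon ring. That ring has two fluorine atoms, both meta to S9, so each stands on a ring carbon one removed from the carbon that bears sulfur. The two ring carbons directly next to the sulfur-bearing carbon carry hydrogen. In the sulfone `CC[S:9](=O)(=[O:1])c1cc(F)cc(F)c1`, S9 keeps the ethyl group, the ring and the oxygen it already had, and O1 is the new fourth group. The ring carbons, the fluorines and the ethyl group change no bond in this step.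

The oxidant, `C[C:3](=[O:6])[O:4][OH:1]`, is a short chain. C3 bears a methyl group, a double bond to O6 and a single bond to O4. O4 is joined to O1, and O1 carries H1, so the reacting atoms of this molecule run C3, O4, O1, H1, with O6 as a branch on C3. The methyl group stands directly on C3 and is the one substituent there outside the reacting atoms.

The acid that comes out, `C[C:3](=[O:4])[OH:6]`, has the same carbon skeleton, but its two oxygens have traded roles. O4 has lost O1 and O6 has picked up H1. O4-C3 rises to a double bond, and C3-O6 drops to a single bond. Every atom named here, from S9 to H1, changes its bonding in the same step, which takes the sulfoxide and the peracid to the sulfone and the acid.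

Counted from the complex of the two partners, the energies are electronic, at B3LYP-D3(BJ)/def2-SVP in the gas phase; how far a bond has come is measured by the share made of its change in Wiberg bond order from end to end of the path. This step's barrier is 14.5 kcal/mol and its reaction energy -60.9 kcal/mol. The saddle point has S9-O1 at 2.10 Å (bond order 0.35), H1-O6 at 1.65 Å (bond order 0.15), O1-H1 at 1.01 Å (bond order 0.71) and O1-O4 at 1.80 Å (bond order 0.51). The 47 steps of its class, computed alike, have a median of 24% for how far the four forming and breaking bonds have come at the saddle point, and eight of ten lie between 21% and 26%; here it is 25% on the mean: this step lies at the upper edge of that span, within a point of its end. Cut in two at their median reaction energy, -64.1 kcal/mol, these steps part so: the more downhill half has its saddle points at a median of 23%, the other half at 25%: 2 points apart, the more downhill half the less far along, but step by step the tie is weak (a correlation of +0.46 between reaction energy and progress; under +0.50): in this class the two halves do not part clearly; this step is of the less downhill half. Its class beside two others computed alike, in the order of their median reaction energies; each gives that median and the median of how far the bonds have come at the saddle points: this step's own class, 47 steps: -64.1 kcal/mol, 24%; 375 steps of the kind a Diels-Alder reaction of a 2-pyrone with an alkyne: -32.2 kcal/mol, 33%; 184 steps of the kind a [1,5]-sigmatropic shift of an acyl group around a cyclopentadiene ring: -2.7 kcal/mol, 49%. In this step's class the bonds have come within 3 points of the class's median in eight of ten or more of the steps: so much to allow for on a next step of the class. Oxidised sulfur needs a larger basis than def2-SVP. This step's reaction energy is better taken from ωB97M-V/def2-TZVP, which on the same geometries gives -75.8 kcal/mol. At ωB97M-V/def2-TZVP the median reaction energy for this step's class would be about -78 kcal/mol in place of -64.1 kcal/mol.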